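Let us put the reaction on the board: `COC(=O)C[N:7]=[N+:6]=[N-:1].c1coc(C[C:3]#[CH:5])n1>>COC(=O)C[n:7]1[n:6][n:1][c:3](Cc2ncco2)[cH:5]1`. We begin with what sits on the reacting atoms. N7 carries a methylene, and that methylene carries the methyl ester group. C3 carries a methylene that leads to the oxazole ring, while C5 carries only its hydrogen. Each group therefore stands one methylene away from the reacting atoms. Two bonds form, N7-C5 and N1-C3. The product contains a new five-membered ring.

The step drawn here, read from left to right, is a 1,3-dipolar cycloaddition of an azide to an alkyne.

The forecaster reasoned that each methylene would insulate its group from the reacting atoms, and it judged the alkyne to behave like a simple terminal one. The forecaster reasoned that a terminal alkyne would be a poor partner next to an activated one, and it expected the barrier of this uncatalysed step to pay for that. The forecaster reasoned that turning the triple bond and the azide's cumulated double bonds into the ring should be strongly exothermic. It also expected bare electronic energies to make the figure look even larger.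

Now we need a number for the climb. The setting, unless another is named: electronic energy, ωB97M-V/def2-TZVP//B3LYP-D3(BJ)/def2-SVP, the gas phase, with a barrier measured from the separated molecules. The calculation finds a 19.1 kcal/mol barrier in electronic energy above the separated molecules at ωB97M-V/def2-TZVP//B3LYP-D3(BJ)/def2-SVP in the gas phase. As for the climb, the blind forecast of 25.0 kcal/mol for the barrier in electronic energy above the separated molecules at ωB97M-V/def2-TZVP//B3LYP-D3(BJ)/def2-SVP in the gas phase came out 5.9 kcal/mol too high.

Let us keep the same saddle point and walk through the kinds of energy. Next comes a 19.6 kcal/mol barrier in electronic energy with zero-point energy above the separated molecules at ωB97M-V/def2-TZVP//B3LYP-D3(BJ)/def2-SVP in the gas phase. Enthalpy brings us to a 19.4 kcal/mol barrier in enthalpy above the separated molecules at ωB97M-V/def2-TZVP//B3LYP-D3(BJ)/def2-SVP in the gas phase.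

The free energy of activation is the enthalpy of activation minus the temperature times the entropy of activation.

For this step we have a 31.1 kcal/mol barrier in free energy (harmonic, 1 atm) above the separated molecules at ωB97M-V/def2-TZVP//B3LYP-D3(BJ)/def2-SVP in the gas phase. The low modes after Grimme give a 32.8 kcal/mol barrier in free energy (low modes after Grimme, 1 atm) above the separated molecules at ωB97M-V/def2-TZVP//B3LYP-D3(BJ)/def2-SVP in the gas phase. Changing the standard state in the harmonic treatment gives a 29.2 kcal/mol barrier in free energy (harmonic, 1 M) above the separated molecules at ωB97M-V/def2-TZVP//B3LYP-D3(BJ)/def2-SVP in the gas phase. The same change with the Grimme treatment gives a 30.9 kcal/mol barrier in free energy (low modes after Grimme, 1 M) above the separated molecules at ωB97M-V/def2-TZVP//B3LYP-D3(BJ)/def2-SVP in the gas phase.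

Now we hold the geometries still and change the level. On the geometries optimised at B3LYP-D3(BJ)/def2-SVP, the saddle point's and those of the minima on both sides, the barrier in electronic energy above the separated molecules in the gas phase comes to 13.5 kcal/mol at B3LYP-D3(BJ)/def2-SVP, 12.6 kcal/mol at B3LYP-D3(BJ)/6-31G(d), 17.6 kcal/mol at M06-2X/6-31G(d), 16.4 kcal/mol at PBE0-D3(BJ)/def2-TZVP and 19.1 kcal/mol at ωB97M-V/def2-TZVP. Taking the shifts one at a time, going from B3LYP-D3(BJ)/def2-SVP to B3LYP-D3(BJ)/6-31G(d)//B3LYP-D3(BJ)/def2-SVP, in electronic energy in the gas phase, moves the barrier, counted from the separated molecules, by 0.9 kcal/mol: the two values count as about the same. Going from B3LYP-D3(BJ)/def2-SVP to PBE0-D3(BJ)/def2-TZVP//B3LYP-D3(BJ)/def2-SVP, in electronic energy in the gas phase, raises the barrier, counted from the separated molecules, by 2.9 kcal/mol. Going from B3LYP-D3(BJ)/def2-SVP to M06-2X/6-31G(d)//B3LYP-D3(BJ)/def2-SVP, in electronic energy in the gas phase, raises the barrier, counted from the separated molecules, by 4.1 kcal/mol.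

One last set of shifts remains. Going from the gas phase to a conductor-like polarizable continuum model of acetonitrile at B3LYP-D3(BJ)/def2-SVP, in electronic energy, raises the barrier, counted from the separated molecules, by 1.3 kcal/mol, while going from the gas phase to the SMD (solvation model based on density) continuum model of acetonitrile at B3LYP-D3(BJ)/def2-SVP, in electronic energy, moves the barrier, counted from the separated molecules, by 0.3 kcal/mol: the two values count as about the same. Going from the gas phase to a conductor-like polarizable continuum model of toluene at B3LYP-D3(BJ)/def2-SVP, in electronic energy, moves the barrier, counted from the separated molecules, by 0.8 kcal/mol: the two values count as about the same, while going from the gas phase to the SMD (solvation model based on density) continuum model of toluene at B3LYP-D3(BJ)/def2-SVP, in electronic energy, moves the barrier, counted from the separated molecules, by 0.4 kcal/mol: the two values count as about the same.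

That leaves the place where the step leads, the product `COC(=O)Cn1cc(Cc2ncco2)nn1`. The path has a reaction energy of -67.6 kcal/mol in electronic energy between the minima at the two ends of the path at B3LYP-D3(BJ)/def2-SVP in the gas phase. Its single-point counterpart is a reaction energy of -70.3 kcal/mol in electronic energy between the minima at the two ends of the path at ωB97M-V/def2-TZVP//B3LYP-D3(BJ)/def2-SVP in the gas phase. The separate molecules give a reaction energy of -76.8 kcal/mol in electronic energy between the separate, relaxed molecules of the two sides at ωB97M-V/def2-TZVP//B3LYP-D3(BJ)/def2-SVP in the gas phase. The blind forecast of -65.0 kcal/mol for the reaction energy in electronic energy between the separate, relaxed molecules of the two sides at ωB97M-V/def2-TZVP//B3LYP-D3(BJ)/def2-SVP in the gas phase came out 11.8 kcal/mol too high.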